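Look at the structures on the board with me: `c1cc(C(OCC([C@H]2C[C@@H](C(=C)C)[C@](CC2)(C)[CH:4]=[CH2:9])=C)=O)oc1.C1(CCCCC1)[C:3]#[N+:7][O-:8]>>C=C([C@H]1C[C@@H](C(C)=C)[C@]([C@@H:4]2[O:8][N:7]=[C:3]([CH2:9]2)C2CCCCC2)(CC1)C)COC(c1ccco1)=O`. What do you see on the left? The substrate has a ring carbon that bears a methyl group and a vinyl group. In that vinyl group, C4 is the inner carbon and C9 is the methylene end. Elsewhere on the ring you can pick out an isopropenyl group and a side chain that ends in a furan ester. Next to it stands the cyclohexyl nitrile oxide, with the cyclohexyl ring on C3, C3 bonded to N7, and N7 bonded to O8. What happens on the right? C9-C3 forms, and C4-O8 forms. The product carries a new five-membered ring. This is a cycloaddition of a nitrile oxide to a terminal alkene.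

So what would you estimate from the drawing? The forecaster saw the structures, the bonds that change, the method and the questions, and no number. The forecaster reasoned that an alkene with only an alkyl substituent would get little electronic help. It reasoned that C4 was attached to a quaternary ring carbon, and that this should raise the barrier by hindering the approach of O8. The forecaster expected the cyclohexyl group on C3 to cost little. The forecaster thought the large substrate should bind the nitrile oxide reasonably well. It argued that counting from such a bound pair would add to the barrier. For the transition state, the forecaster pictured C9 as easily reached, and it expected a tight C9-C3 contact. It expected the groups around C4 to stretch C4-O8 further.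

Now to the calculation. Behind the energies and geometries stands a neural network potential, OrbMol v2. The potential aims to copy ωB97M-V with def2-TZVPD. A small network taught on similar steps at the potential's target DFT level corrected geometries and energies alike. Barriers are counted from the complex of both partners, as gas-phase electronic energy.

How high is the climb? The calculation yields a barrier that comes to 21.8 kcal/mol. The blind guess of 16.0 kcal/mol for the barrier lay 5.8 kcal/mol too low. The barrier starts from a single conformer and arrangement of the partners, and a lower one may exist.

And the energy of the whole step? Here you read a reaction energy that comes to -39.8 kcal/mol from the first minimum to the last.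

Let us look inside the saddle point. Charges and Wiberg bond orders were computed with GFN2-xTB. What has become of the bonds drawn in the reactants? The saddle point shows a C9-C4 bond order of 1.69 in the transition structure, a C3-N7 bond order of 2.10 and an N7-O8 bond order of 1.34.

Take the new carbon-carbon bond next. The product has C9-C3 measuring 1.51 Å in the path's last minimum. The saddle point has a C9-C3 bond order of 0.27 at the saddle and a C9-C3 distance of 2.15 Å at the transition state. The forecast of 2.20 Å for C9-C3 ended up 0.05 Å too long.

What about the new carbon-oxygen bond? The product has a C4-O8 length of 1.45 Å at the product end. The saddle point has a C4-O8 bond order of 0.17 in the transition state and a C4-O8 distance of 2.36 Å at the transition state. The forecast of 2.42 Å for C4-O8 turned out 0.06 Å too long.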